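`O=[S@@:1]1[CH2:5][CH:6]=[CH:3][C@@H:9](c2ccc(F)cc2)[O:8]1`

Let us start with what sits on the board. The ring has six atoms: S1, C5, C6, C3, C9 and O8. S1 carries an exocyclic oxygen and is bonded to O8 and to the methylene carbon C5. C9 carries one hydrogen, O8 and a fluorophenyl group. We write the step out as `O=[S@@:1]1[CH2:5][CH:6]=[CH:3][C@@H:9](c2ccc(F)cc2)[O:8]1>>O=[S:1]=[O:8].Fc1ccc(/[CH:9]=[CH:3]\[CH:6]=[CH2:5])cc1`. The step drawn here, read from left to right, is a retro-hetero-Diels-Alder loss of sulfur dioxide from a sultine to a diene. Reading the drawing, we see C5-S1 and C9-O8 break in the same step. C5-C6, C3-C9 and O8-S1 each rise to a double bond, and C6-C3 drops to a single bond.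

What barrier should we look for? The forecaster reasoned that the ring link between sulfur and oxygen would be weak. It thought the aryl group on C9 would loosen the C9-O8 bond. The forecaster expected the expelled sulfur dioxide to be a very stable small molecule. The forecaster concluded that these features should ease the passage over the barrier. For the reaction energy, the forecaster reasoned that the two broken ring bonds would be traded for one more double bond in the diene and the second sulfur-oxygen double bond. It expected the cis arrangement of the aryl group on the C9-C3 double bond to cost energy relative to the trans form. The forecaster expected the electronic reaction energy to be uphill.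

Now we fix our terms: energies are given in electronic energy at ωB97M-V/def2-TZVP//B3LYP-D3(BJ)/def2-SVP in the gas phase, unless something else is named, and a barrier is counted from the reactant at its lowest located minimum. The transition state computed for this step is the endo one. For the loss of sulfur dioxide we write down a barrier in electronic energy above the reactant at its lowest located minimum at ωB97M-V/def2-TZVP//B3LYP-D3(BJ)/def2-SVP in the gas phase that comes to 25.7 kcal/mol. The blind forecast of 24.0 kcal/mol for the barrier in electronic energy above the reactant at its lowest located minimum at ωB97M-V/def2-TZVP//B3LYP-D3(BJ)/def2-SVP in the gas phase lies 1.7 kcal/mol under the calculated value and counts as a hit.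

Let us walk through the kinds of energy. Next on the board comes a barrier in electronic energy with zero-point energy above the reactant at its lowest located minimum at ωB97M-V/def2-TZVP//B3LYP-D3(BJ)/def2-SVP in the gas phase that comes to 24.2 kcal/mol. Moving on, we reach a barrier in enthalpy above the reactant at its lowest located minimum at ωB97M-V/def2-TZVP//B3LYP-D3(BJ)/def2-SVP in the gas phase that comes to 24.3 kcal/mol. The calculation then has a barrier in free energy (harmonic, 1 atm) above the reactant at its lowest located minimum at ωB97M-V/def2-TZVP//B3LYP-D3(BJ)/def2-SVP in the gas phase that comes to 24.8 kcal/mol. Treating the low modes separately, we write a barrier in free energy (low modes after Grimme, 1 atm) above the reactant at its lowest located minimum at ωB97M-V/def2-TZVP//B3LYP-D3(BJ)/def2-SVP in the gas phase that comes to 24.4 kcal/mol. The standard state is the reference to which a free energy is referred: a pressure for a gas, and a concentration for a dissolved species. Changing it, we have a barrier in free energy (harmonic, 1 M) above the reactant at its lowest located minimum at ωB97M-V/def2-TZVP//B3LYP-D3(BJ)/def2-SVP in the gas phase that comes to 24.8 kcal/mol. Beside it stands a barrier in free energy (low modes after Grimme, 1 M) above the reactant at its lowest located minimum at ωB97M-V/def2-TZVP//B3LYP-D3(BJ)/def2-SVP in the gas phase that comes to 24.4 kcal/mol.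

From where do we count? So far we count from the reactant at its lowest located minimum. The minimum at the reactant end of the path serves as a starting point of its own, with a barrier in electronic energy above the minimum at the reactant end of the path at ωB97M-V/def2-TZVP//B3LYP-D3(BJ)/def2-SVP in the gas phase that comes to 25.7 kcal/mol.

Where does the step lead? The calculation has a reaction energy in electronic energy between the separate, relaxed molecules of the two sides at ωB97M-V/def2-TZVP//B3LYP-D3(BJ)/def2-SVP in the gas phase that comes to 8.7 kcal/mol. The blind forecast of 7.0 kcal/mol for the reaction energy in electronic energy between the separate, relaxed molecules of the two sides at ωB97M-V/def2-TZVP//B3LYP-D3(BJ)/def2-SVP in the gas phase lies 1.7 kcal/mol under the calculated value and counts as a hit. We also have a reaction energy in electronic energy between the minima at the two ends of the path at ωB97M-V/def2-TZVP//B3LYP-D3(BJ)/def2-SVP in the gas phase that comes to 7.1 kcal/mol. We close on a reaction energy in electronic energy between the minima at the two ends of the path at B3LYP-D3(BJ)/def2-SVP in the gas phase that comes to 8.2 kcal/mol.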